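`C[C@H:9]1[C:4](=[O:3])[CH2:7][CH:5]=[C:8]1C(F)(F)F`

The ketone has a five-membered ring. Its carbonyl carbon C4 carries O3 and stands between two ring atoms: C9, which bears a methyl group and a hydrogen, and the methylene C7. Next to C9 sits C8, which bears the trifluoromethyl group and is double-bonded to C5, and C5 closes the ring to C7.

The step as drawn is `C[C@H:9]1[C:4](=[O:3])[CH2:7][CH:5]=[C:8]1C(F)(F)F>>C/[CH:9]=[C:8](\C(F)(F)F)[CH:5]=[CH2:7].[C-:4]#[O+:3]`. The step drawn here, read from left to right, is a cheletropic loss of carbon monoxide from a cyclic ketone to a diene. C9-C4 breaks and C7-C4 breaks, and C4 departs with O3 as carbon monoxide. C9-C8 rises to a double bond, C5-C7 rises to a double bond, C4-O3 rises to a triple bond, and C8-C5 drops to a single bond.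

How high should this climb be, and how far uphill should the products lie? The forecaster reasoned that two sigma bonds must go at once. It expected the new diene to be only partly conjugated at the saddle point. The forecaster judged that the carbon-oxygen triple bond and the conjugated diene would repay the two lost bonds only in part. It expected the electronic reaction energy to stay uphill.

Unless something else is named, an energy here is an electronic energy at ωB97M-V/def2-TZVP on geometries from B3LYP-D3(BJ)/def2-SVP in the gas phase, and a barrier is counted from the reactant at its lowest located minimum. The climb to the saddle point is a barrier in electronic energy above the reactant at its lowest located minimum at ωB97M-V/def2-TZVP//B3LYP-D3(BJ)/def2-SVP in the gas phase that comes to 54.5 kcal/mol. For that climb, the blind forecast of 48.0 kcal/mol for the barrier in electronic energy above the reactant at its lowest located minimum at ωB97M-V/def2-TZVP//B3LYP-D3(BJ)/def2-SVP in the gas phase was 6.5 kcal/mol too low. The far end of the step carries a reaction energy in electronic energy between the separate, relaxed molecules of the two sides at ωB97M-V/def2-TZVP//B3LYP-D3(BJ)/def2-SVP in the gas phase that comes to 27.6 kcal/mol. The blind forecast of 15.0 kcal/mol for the reaction energy in electronic energy between the separate, relaxed molecules of the two sides at ωB97M-V/def2-TZVP//B3LYP-D3(BJ)/def2-SVP in the gas phase was 12.6 kcal/mol too low.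

What becomes of the barrier when the kind of energy changes? Zero-point energy comes next, with a barrier in electronic energy with zero-point energy above the reactant at its lowest located minimum at ωB97M-V/def2-TZVP//B3LYP-D3(BJ)/def2-SVP in the gas phase that comes to 51.9 kcal/mol. The enthalpy of activation is the enthalpy difference between saddle point and reactant: electronic energy plus zero-point energy, thermal energy and the pressure-volume term. Here the calculation has a barrier in enthalpy above the reactant at its lowest located minimum at ωB97M-V/def2-TZVP//B3LYP-D3(BJ)/def2-SVP in the gas phase that comes to 52.3 kcal/mol. Free energy then appears as a barrier in free energy (harmonic, 1 atm) above the reactant at its lowest located minimum at ωB97M-V/def2-TZVP//B3LYP-D3(BJ)/def2-SVP in the gas phase that comes to 51.6 kcal/mol. The low modes, treated apart, bring a barrier in free energy (low modes after Grimme, 1 atm) above the reactant at its lowest located minimum at ωB97M-V/def2-TZVP//B3LYP-D3(BJ)/def2-SVP in the gas phase that comes to 51.5 kcal/mol. With the standard state changed as well, the value is a barrier in free energy (low modes after Grimme, 1 M) above the reactant at its lowest located minimum at ωB97M-V/def2-TZVP//B3LYP-D3(BJ)/def2-SVP in the gas phase that comes to 51.5 kcal/mol. Going from electronic energy to free energy (low modes after Grimme, 1 M) at B3LYP-D3(BJ)/def2-SVP in the gas phase lowers the barrier, counted from the reactant at its lowest located minimum, by 3.0 kcal/mol.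

Where does the count begin? The minimum at the reactant end of the path is a starting point of its own. Read from that zero, the step shows a barrier in electronic energy above the minimum at the reactant end of the path at ωB97M-V/def2-TZVP//B3LYP-D3(BJ)/def2-SVP in the gas phase that comes to 54.5 kcal/mol.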